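Let us get the step onto the board: `COC(=O)[C:7]1=[CH:5][CH:11]=[C:9](C)[CH2:8][CH2:12]1.[CH2:1]=[CH2:2]>>COC(=O)[c:7]1[cH:5][cH:11][c:9](C)[cH:8][cH:12]1.[CH3:1][CH3:2]`. In the ring on the left, C8 and C12 are the two methylene carbons, and each carries one of the hydrogens that travel: H8 on C8 and H12 on C12. C8 stands next to C9, which bears the methyl group. C12 stands next to C7, which bears the methyl ester group. The other molecule carries only hydrogens on C1 and C2. So the drawing asks for two bonds to form, H8-C1 and H12-C2, and two to break, H8-C8 and C12-H12. On the right of the arrow, C1-C2 drops to a single bond, and C8-C12 gains double-bond character.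

The step drawn here, read from left to right, is a transfer of two hydrogens from a dihydroarene to an alkene, drawn as one step.

We can write two questions beside the drawing. How high is the saddle point of this step? And where does each of our levels put the barrier and the reaction energy, set against the level that produced the structures?

The saddle point and the minima on both sides were optimised at B3LYP-D3(BJ)/def2-SVP, and every other level we take up today is a single point on those structures. Energies are given in electronic energy at B3LYP-D3(BJ)/def2-SVP in the gas phase and a barrier is counted from the separated molecules, unless something else is named. For our starting level, the calculation finds a 22.7 kcal/mol barrier at B3LYP-D3(BJ)/def2-SVP in the gas phase, in electronic energy, above the separated molecules. Across the whole step we have a reaction energy of -40.0 kcal/mol at B3LYP-D3(BJ)/def2-SVP in the gas phase, in electronic energy, between the separate, relaxed molecules of the two sides.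

Now we keep the structures as they are and take the levels one at a time. Next on the board stands PBE0-D3(BJ)/def2-SVP. Here the step has a 19.3 kcal/mol barrier at PBE0-D3(BJ)/def2-SVP//B3LYP-D3(BJ)/def2-SVP in the gas phase, in electronic energy, above the separated molecules. For the whole step we write down a reaction energy of -40.5 kcal/mol at PBE0-D3(BJ)/def2-SVP//B3LYP-D3(BJ)/def2-SVP in the gas phase, in electronic energy, between the separate, relaxed molecules of the two sides. Set against B3LYP-D3(BJ)/def2-SVP, PBE0-D3(BJ)/def2-SVP//B3LYP-D3(BJ)/def2-SVP lowers the barrier, counted from the separated molecules, by 3.4 kcal/mol; both barriers are in electronic energy in the gas phase.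

Then comes ωB97X-D/def2-SVP, with the basis set unchanged. The saddle point now stands at a 27.0 kcal/mol barrier at ωB97X-D/def2-SVP//B3LYP-D3(BJ)/def2-SVP in the gas phase, in electronic energy, above the separated molecules. Beside it goes a reaction energy of -39.4 kcal/mol at ωB97X-D/def2-SVP//B3LYP-D3(BJ)/def2-SVP in the gas phase, in electronic energy, between the separate, relaxed molecules of the two sides. Set against B3LYP-D3(BJ)/def2-SVP, ωB97X-D/def2-SVP//B3LYP-D3(BJ)/def2-SVP raises the barrier, counted from the separated molecules, by 4.3 kcal/mol; both barriers are in electronic energy in the gas phase.

That leaves M06-2X/6-311+G(d,p), the one level here with another basis set. On the same structures we get a 31.4 kcal/mol barrier at M06-2X/6-311+G(d,p)//B3LYP-D3(BJ)/def2-SVP in the gas phase, in electronic energy, above the separated molecules. The two sides of the arrow are then separated by a reaction energy of -37.5 kcal/mol at M06-2X/6-311+G(d,p)//B3LYP-D3(BJ)/def2-SVP in the gas phase, in electronic energy, between the separate, relaxed molecules of the two sides. Set against B3LYP-D3(BJ)/def2-SVP, M06-2X/6-311+G(d,p)//B3LYP-D3(BJ)/def2-SVP raises the barrier, counted from the separated molecules, by 8.7 kcal/mol; both barriers are in electronic energy in the gas phase.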